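`c1ocnc1-c1ccc(cc1OC)Nc1ncc(-c2cccc[c:3]2[N:5]([CH3:1])[C:2]([CH2:4]O)=[O:6])o1`

A: The part that moves is the amide link C2-N5, in this molecule: `c1ocnc1-c1ccc(cc1OC)Nc1ncc(-c2cccc[c:3]2[N:5]([CH3:1])[C:2]([CH2:4]O)=[O:6])o1`

B: No bond forms or breaks: this is a rotation around the carbon-nitrogen bond of an N-aryl amide. On C2 sit the carbonyl oxygen O6 and C4, the carbon of a hydroxymethyl group. On N5 sit C1, the carbon of a methyl group, and C3, a carbon of a benzene ring.

A: That ring carries an oxazole at the position beside C3. The oxazole leads through an amino link to a second benzene ring, which bears a methoxy group and another oxazole. All of this swings with C3, while O6 and C4 stay on C2.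

B: OrbMol v2 (a neural network potential) produced the geometries and energies. The drawing gives the connections and leaves the shape open, and start and end are drawn alike.

A: Which group stands on the side of O6 at each end?

B: The side of O6 is held by C1 in the form it leaves and by C3 in the form it reaches.

A: How do the two groups on nitrogen pass the carbonyl on the way over?

B: At the transition state the dihedral angle O6-C2-N5-C1 comes to 71°; it is about 0° in the form it leaves and about 175° in the form it reaches. The torsion O6-C2-N5-C3 reads -61° at the saddle point, against about 175° in the form it leaves and about 5° in the form it reaches. At the saddle point both groups on N5 lean toward O6, one on each face of the carbonyl plane.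

A: What happens to the turning bond and to the bonds around C2?

B: C2-N5 reads 1.43 Å in the transition structure, against 1.36 Å in the form it leaves and 1.36 Å in the form it reaches. In the form it leaves C2-O6 is 1.22 Å, at the transition state 1.20 Å, in the form it reaches 1.22 Å. C2-C4 passes from 1.52 Å through 1.50 Å in the transition structure to 1.52 Å.

A: And the geometry at nitrogen?

B: The total of the bond angles around N5 reads about 340° in the transition structure, against 360° in the form it leaves and 359° in the form it reaches. Only one of the two paths over the top was computed.

A: What does the whole turn cost?

B: Values are gas-phase electronic energy, measured from the first minimum. The step meets a barrier of 18.7 kcal/mol. The path was followed from one initial conformer. The step ends 3.6 kcal/mol above its start. The potential was trained to match ωB97M-V/def2-TZVPD. From its end, the form reached faces a return barrier of 15.1 kcal/mol.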